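The ring of reacting atoms at the saddle point has five members, and I read them off the reaction: `Fc1ccc(/[CH:9]=[S+:4]/[O-:2])cc1.CS[CH:7]=[CH2:8]>>CS[C@@H:7]1[C@H:9](c2ccc(F)cc2)[S:4][O:2][CH2:8]1`. C9, S4 and O2 come from the left-hand molecule, `[O-]/[S+]=C/c1ccc(F)cc1`. C7 and C8 come from its partner, `C=CSC`. As drawn, from left to right, this step is a 1,3-dipolar cycloaddition of a sulfine (a thiocarbonyl oxide) to an alkene.

Which bonds change? I go round the ring atom by atom. C9 meets C7, and C9-C7 forms. O2 meets C8, and O2-C8 forms. That makes two new bonds. C7-C8 drops to a single bond. C9-S4 drops to a single bond as well. S4 keeps both its neighbours, C9 and O2, and the formal charges on S4 and O2 are gone in the product, `CS[C@H:7]1[CH2:8][O:2][S:4][C@H:9]1c1ccc(F)cc1`. That drawn product has a five-membered ring with S4 and O2 side by side. C7 still carries the methylthio group. C9 still carries the fluorophenyl ring. This saddle point is endo.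

Now I fix the structures. The saddle point and the minima on both sides were optimised at B3LYP-D3(BJ)/def2-SVP, and every other level here is a single point on those structures. The level is B3LYP-D3(BJ)/def2-SVP in the gas phase and the energies are given in electronic energy, unless something else is named; a barrier is counted from the separated molecules.

I have three questions. What does each other level do to the barrier? What are the barriers themselves? What are the reaction energies?

I take the three other levels one name after another, and I begin with the shifts. Going from B3LYP-D3(BJ)/def2-SVP to B3LYP/6-31G(d)//B3LYP-D3(BJ)/def2-SVP, in electronic energy in the gas phase, raises the barrier, counted from the separated molecules, by 13.5 kcal/mol. I note that and go on to the second name. Going from B3LYP-D3(BJ)/def2-SVP to PBE0-D3(BJ)/def2-SVP//B3LYP-D3(BJ)/def2-SVP, in electronic energy in the gas phase, moves the barrier, counted from the separated molecules, by 0.6 kcal/mol, which counts as about the same. One name remains. Going from B3LYP-D3(BJ)/def2-SVP to ωB97X-D/6-311+G(d,p)//B3LYP-D3(BJ)/def2-SVP, in electronic energy in the gas phase, raises the barrier, counted from the separated molecules, by 8.5 kcal/mol.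

Now the barriers themselves, with the geometry's own level at the head. The saddle point lies at a barrier in electronic energy above the separated molecules at B3LYP-D3(BJ)/def2-SVP in the gas phase that comes to 5.6 kcal/mol. I keep the order of the shifts from here on. The first single point gives a barrier in electronic energy above the separated molecules at B3LYP/6-31G(d)//B3LYP-D3(BJ)/def2-SVP in the gas phase that comes to 19.1 kcal/mol. Next comes a barrier in electronic energy above the separated molecules at PBE0-D3(BJ)/def2-SVP//B3LYP-D3(BJ)/def2-SVP in the gas phase that comes to 5.0 kcal/mol. The list closes with a barrier in electronic energy above the separated molecules at ωB97X-D/6-311+G(d,p)//B3LYP-D3(BJ)/def2-SVP in the gas phase that comes to 14.1 kcal/mol.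

That leaves the far end of the path. I write the reaction energies in the same order as the barriers. The geometry's own level has a reaction energy in electronic energy between the separate, relaxed molecules of the two sides at B3LYP-D3(BJ)/def2-SVP in the gas phase that comes to -39.7 kcal/mol. The first single point has a reaction energy in electronic energy between the separate, relaxed molecules of the two sides at B3LYP/6-31G(d)//B3LYP-D3(BJ)/def2-SVP in the gas phase that comes to -27.7 kcal/mol. Next I write down a reaction energy in electronic energy between the separate, relaxed molecules of the two sides at PBE0-D3(BJ)/def2-SVP//B3LYP-D3(BJ)/def2-SVP in the gas phase that comes to -47.3 kcal/mol. I end with a reaction energy in electronic energy between the separate, relaxed molecules of the two sides at ωB97X-D/6-311+G(d,p)//B3LYP-D3(BJ)/def2-SVP in the gas phase that comes to -40.1 kcal/mol. Outside that comparison, for steps of this kind the more reliable ωB97M-V/def2-TZVP puts the reaction energy about 7 kcal/mol higher than ωB97X-D/6-311+G(d,p) does, which would make it about -33 kcal/mol for this step. ωB97M-V/def2-TZVP also gives this step a barrier of 17.7 kcal/mol.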